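When one water molecule moves hydrogen across this ring and only a single outlying group changes, which other quantity changes along with the barrier?

Reaction as drawn, tert-butyl member: `CC(C)(C)c1cc[nH:4][c:9](=[O:3])n1.[OH2:2]>>CC(C)(C)c1cc[n:4][c:9]([OH:3])n1.[OH2:2]`. H4 goes from N4 to O2, and H2 goes from O2 to O3. So H4-N4 and O2-H2 break, H4-O2 and O3-H2 form, and C9-O3 drops to a single bond. All four members share these changes. The same water oxygen takes one hydrogen and gives up another.

The ring as drawn has six atoms, two of them nitrogens. The varied group hangs on the ring carbon across from N4. That carbon is bonded to the ring nitrogen without a label, and that nitrogen is bonded to C9. Swap the tert-butyl ring `CC(C)(C)c1cc[nH]c(=O)n1` for `CC(=O)c1cc[nH]c(=O)n1`, `COc1cc[nH]c(=O)n1` or `COC(=O)c1cc[nH]c(=O)n1` and the reacting atoms stay as they are. The acetyl and methoxycarbonyl groups both attach through a carbonyl carbon, the tert-butyl group through a carbon bearing three methyl groups, and the methoxy group through oxygen.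

How high is each barrier? Convention for everything below: what follows is electronic energy at ωB97M-V/def2-TZVP on geometries from B3LYP-D3(BJ)/ma-def2-SVP (with p functions on hydrogen) in a conductor-like polarizable continuum model of water, with each barrier counted from the separated molecules, wherever nothing else is named; the geometries were optimised in that medium too. In the calculation, the barrier in electronic energy above the separated molecules at ωB97M-V/def2-TZVP//B3LYP-D3(BJ)/ma-def2-SVP (with p functions on hydrogen) in a conductor-like polarizable continuum model of water for the tert-butyl member, 11.7 kcal/mol, and that for the acetyl member, 10.8 kcal/mol, are about the same. For the remaining pair, the computed result is that the barrier in electronic energy above the separated molecules at ωB97M-V/def2-TZVP//B3LYP-D3(BJ)/ma-def2-SVP (with p functions on hydrogen) in a conductor-like polarizable continuum model of water for the methoxy member, 12.6 kcal/mol, is higher than that for the methoxycarbonyl member, 10.5 kcal/mol. The whole spread comes to a range of 2.1 kcal/mol between the lowest and the highest value of the barrier in electronic energy above the separated molecules at ωB97M-V/def2-TZVP//B3LYP-D3(BJ)/ma-def2-SVP (with p functions on hydrogen) in a conductor-like polarizable continuum model of water in the series.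

Now the reaction energies. The calculation assigns the tert-butyl ring a reaction energy of 4.7 kcal/mol in electronic energy between the separate, relaxed molecules of the two sides at ωB97M-V/def2-TZVP//B3LYP-D3(BJ)/ma-def2-SVP (with p functions on hydrogen) in a conductor-like polarizable continuum model of water for the tert-butyl member. Beside it stands a reaction energy of 3.7 kcal/mol in electronic energy between the separate, relaxed molecules of the two sides at ωB97M-V/def2-TZVP//B3LYP-D3(BJ)/ma-def2-SVP (with p functions on hydrogen) in a conductor-like polarizable continuum model of water for the acetyl member. Then there is a reaction energy of 6.8 kcal/mol in electronic energy between the separate, relaxed molecules of the two sides at ωB97M-V/def2-TZVP//B3LYP-D3(BJ)/ma-def2-SVP (with p functions on hydrogen) in a conductor-like polarizable continuum model of water for the methoxy member. The remaining member has a reaction energy of 3.5 kcal/mol in electronic energy between the separate, relaxed molecules of the two sides at ωB97M-V/def2-TZVP//B3LYP-D3(BJ)/ma-def2-SVP (with p functions on hydrogen) in a conductor-like polarizable continuum model of water for the methoxycarbonyl member. Does the reaction energy go along with the barrier here?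
Among the four members, in every pair that differs in both, the lower barrier in electronic energy above the separated molecules at ωB97M-V/def2-TZVP//B3LYP-D3(BJ)/ma-def2-SVP (with p functions on hydrogen) in a conductor-like polarizable continuum model of water goes with the lower reaction energy between the separate, relaxed molecules of the two sides.

Now the geometry at the transition state. The new bond at O3 is the place to begin. In rising order of the length of O3-H2 at the transition state: the tert-butyl member, 1.18 Å, and the methoxy member, 1.19 Å, about the same; the acetyl member, 1.35 Å, and the methoxycarbonyl member, 1.36 Å, about the same. Does the O3-H2 distance go along with the barrier?
Among the four members, in every pair that differs in both, the lower barrier in electronic energy above the separated molecules at ωB97M-V/def2-TZVP//B3LYP-D3(BJ)/ma-def2-SVP (with p functions on hydrogen) in a conductor-like polarizable continuum model of water goes with the longer O3-H2 distance at the transition state.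

The other bond to H2 comes next, O2-H2. In rising order of the length of O2-H2 at the transition state: the acetyl member, 1.12 Å, and the methoxycarbonyl member, 1.12 Å, about the same; the methoxy member, 1.26 Å, and the tert-butyl member, 1.26 Å, about the same. Does the O2-H2 distance go along with the barrier?
Among the four members, in every pair that differs in both, the lower barrier in electronic energy above the separated molecules at ωB97M-V/def2-TZVP//B3LYP-D3(BJ)/ma-def2-SVP (with p functions on hydrogen) in a conductor-like polarizable continuum model of water goes with the shorter O2-H2 distance at the transition state.

H4 has two distances of its own. In rising order of the length of H4-N4 at the transition state: the tert-butyl member, 1.26 Å, and the methoxy member, 1.28 Å, about the same; the acetyl member, 1.40 Å, and the methoxycarbonyl member, 1.40 Å, about the same. In rising order of the length of H4-O2 at the transition state: the acetyl member, 1.14 Å, and the methoxycarbonyl member, 1.14 Å, about the same; the methoxy member, 1.23 Å, and the tert-butyl member, 1.25 Å, about the same.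

Bond orders come in now: by bond order is meant the Wiberg bond order in the IAO basis, at B3LYP-D3(BJ)/ma-def2-SVP (with p functions on hydrogen). Where along the path does the saddle point sit? The transition state is central in all four members. The four forming and breaking bonds have made 49% of their change in bond order on average at the transition state of the methoxycarbonyl member, while the four forming and breaking bonds have made 50% of their change in bond order on average at the transition state of the acetyl member. For the other pair, the four forming and breaking bonds have made 54% of their change in bond order on average at the transition state of the methoxy member, and the four forming and breaking bonds have made 53% of their change in bond order on average at the transition state of the tert-butyl member.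

How evenly do the four bonds change? In rising order of the synchronicity at the transition state: the methoxycarbonyl member, 0.84, and the acetyl member, 0.85, about the same; the tert-butyl member, 0.95, and the methoxy member, 0.97, about the same. Going bond by bond through the carbonyl-bearing pair, at the transition state of the methoxycarbonyl member, H4-N4 is further along than O3-H2, and at the transition state of the methoxycarbonyl member, O3-H2 is less advanced than H4-O2. The acetyl ring gets the same two questions: at the transition state of the acetyl member, H4-N4 is further along than O3-H2, and at the transition state of the acetyl member, O3-H2 is less advanced than H4-O2.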